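`C/[N+:8]([CH2-:7])=[CH:6]/[C:4](C)=O.COC[CH:9]=[CH2:2]`

Every member of this series joins an azomethine ylide to one and the same alkene, `COC[CH:9]=[CH2:2]`. In that alkene the terminal carbon C2 is a methylene end, and C9, its partner in the double bond, carries a methoxymethyl group. Each ylide has a core of three atoms: C7 is a methylene end with a formal negative charge, N8 has a formal positive charge and bears a methyl group, and C6 is joined to N8 by a double bond and bears one hydrogen and the group that varies. That group is acetyl in `[CH2-]/[N+](C)=C\C(C)=O`, vinyl in `C=C/C=[N+](\[CH2-])C`, ethyl in `[CH2-]/[N+](C)=C\CC` and methyl in `[CH2-]/[N+](C)=C\C`.

The drawn change is the same in all four members; for the acetyl member it is written `C/[N+:8]([CH2-:7])=[CH:6]/[C:4](C)=O.COC[CH:9]=[CH2:2]>>COC[C@@H:9]1[CH2:7][N:8](C)[C@H:6]([C:4](C)=O)[CH2:2]1`. Two bonds form, C6-C2 and C7-C9, and a five-membered ring closes through N8, C6, C2, C9 and C7. C2-C9 and C6-N8 each drop to a single bond. The product is a pyrrolidine with a methyl group on N8, the methoxymethyl group on C9 and the varied group on C6. The varied group is attached directly to a reacting atom, at the end of the ylide opposite C7. By their drawn structures the four groups fall into two pairs. Methyl and ethyl are saturated: the atom attached to C6 has single bonds alone. Vinyl and acetyl each have a double bond at the atom attached to C6: a carbon-carbon double bond in the vinyl member, and a carbon-oxygen double bond at C4 in the acetyl member.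

From the structures alone, one would expect the group on C6 to set the ordering of the barriers. The forecaster reasoned that the alkene would play the same part in every member. It reasoned that alkyl groups on C6 would keep the ylide electron-rich, so that the approach to the alkene would be easy. The forecaster judged that methyl would have the lowest barrier because it would cost the least room around C6. The forecaster judged that ethyl would sit just above methyl because it would add a little size and more conformers to freeze. The forecaster reasoned that a vinyl group would spread the terminal charge into its double bond, and that part of this delocalization would be lost at the transition state. It also reasoned that the vinyl ylide would be less nucleophilic, so that vinyl would pay a distinctly larger price than the alkyl cases. The forecaster argued that an acetyl group would do the same more strongly. The carbonyl would be expected to pull electron density out of the ylide and lower its filled frontier orbital. The forecaster thought that the stabilization surrendered at the transition state would be the largest of the set. The forecaster thought that an acyl group could in principle switch the demand of the reaction, but that allyl methyl ether would be too weak a donor to compensate. The forecaster judged that acetyl would have the highest barrier.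

The setting, unless another is named: electronic energy, ωB97M-V/def2-TZVP//B3LYP-D3(BJ)/def2-SVP, the gas phase, with a barrier measured from the separated molecules. The blind forecast that the barriers would rise in the order the methyl member, the ethyl member, the vinyl member and the acetyl member holds as far as the calculation tells them apart: in rising order of the barrier in electronic energy above the separated molecules at ωB97M-V/def2-TZVP//B3LYP-D3(BJ)/def2-SVP in the gas phase: the ethyl member, -0.2 kcal/mol, and the methyl member, -0.1 kcal/mol, and the vinyl member, 0.4 kcal/mol, about the same; the acetyl member, 3.9 kcal/mol. Measured this way and at this level, the vinyl member's barrier lies closer to those of the alkyl members than the forecaster expected. The spread is a range of 4.1 kcal/mol between the lowest and the highest value of the barrier in electronic energy above the separated molecules at ωB97M-V/def2-TZVP//B3LYP-D3(BJ)/def2-SVP in the gas phase in the series. For comparison, the calculation also yields a range of 4.7 kcal/mol between the lowest and the highest value of the barrier in electronic energy above the separated molecules at B3LYP-D3(BJ)/def2-SVP in the gas phase in the series.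

How much energy does the closure of the ring release in each member? In rising order of the reaction energy in electronic energy between the separate, relaxed molecules of the two sides at ωB97M-V/def2-TZVP//B3LYP-D3(BJ)/def2-SVP in the gas phase: the ethyl member, -73.6 kcal/mol, and the methyl member, -73.3 kcal/mol, about the same; the vinyl member, -70.4 kcal/mol; the acetyl member, -57.7 kcal/mol.

What does the structure at the saddle point look like? The two new bonds are the place to look, and then the charges on the four carbons that carry them. The bond orders are of Wiberg's kind, in the IAO basis and the charges are IAO charges, at B3LYP-D3(BJ)/def2-SVP. The transition state is early in all four members. In the two members with a saturated group, C6-C2 at the transition state of the methyl member, 2.49 Å, and C7-C9, 2.49 Å, are about the same, and C6-C2 at the transition state of the ethyl member, 2.51 Å, and C7-C9, 2.52 Å, are about the same. At the transition state of the methyl member, C6-C2 and C7-C9 are about equally far along, and C6-C2 and C7-C9 are about equally far along at the transition state of the ethyl member. Turning to the two groups with a double bond, C7-C9 at the transition state of the vinyl member, 2.34 Å, is shorter than C6-C2, 2.51 Å, and C7-C9 at the transition state of the acetyl member, 2.23 Å, is shorter than C6-C2, 2.49 Å.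

The charges begin with the two ylide carbons that take up the new bonds. In rising order of the charge on C6 at the transition state: the acetyl member, -0.18 e; the ethyl member, -0.13 e, and the vinyl member, -0.12 e, and the methyl member, -0.11 e, about the same. In rising order of the charge on C7 at the transition state: the ethyl member, -0.32 e, and the methyl member, -0.32 e, about the same; the vinyl member, -0.26 e; the acetyl member, -0.20 e. The alkene carbons come next. The methyl member has -0.33 e on C2 at the transition state of the methyl member and -0.17 e on C9. The acetyl member has -0.30 e on C2 at the transition state of the acetyl member and -0.17 e on C9.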